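Shown `C/[N:8]=[CH:1]/C.N/[CH:6]=[CH:7]\O>>C[N:8]1[C@@H:6](N)[C@@H:7](O)[C@H:1]1C`, the forecaster thought of a thermal closure of a four-membered ring. Partner A is `N/[CH:6]=[CH:7]\O`, which bears C6 and C7, and partner B is `C/[CH:1]=[N:8]/C`, which bears C1 and N8. C6 carries the amino group and C7 the hydroxyl group, while C1 and N8 each carry a methyl group. C1-C7 and N8-C6 form, and C7-C6 and C1-N8 each drop to a single bond, so C1, C7, C6 and N8 end up joined in one ring.

The forecaster reasoned that the amino group on C6 would push electron density onto C7. It expected C1 to be the electrophilic end of partner B, with N8 as the basic end. It thought C7 and C1 would be the natural pair to make contact. So C1-C7 should be the short contact at the transition state, and N8-C6 should still be long. The forecaster reasoned that two double bonds would have to be disrupted and both partners twisted. It thought the groups on partner A would ease that cost only in part. It judged that one bond well on and the other barely begun would make the transition state central overall.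

A synthetic chemist wants three things from the calculation next: the shape of the path, the new bonds and the height of the climb. What does the computed path look like? The path runs in one stage, through a saddle point with a single imaginary frequency of 1361i cm-1.

Each new bond has to be read against its finished length. For scale, the path ends with C1-C7 measuring 1.56 Å at the product end of the path. The saddle point itself has C1-C7 measuring 1.87 Å at the transition state. The forecast of 2.10 Å for C1-C7 came out 0.23 Å too long. On the nitrogen side the path ends with N8-C6 measuring 1.46 Å at the product end of the path, and the saddle point has N8-C6 measuring 2.40 Å at the transition state. The forecast of 2.60 Å for N8-C6 came out 0.20 Å too long.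

Next comes how far each bond has come. Charges are IAO charges and bond orders are Wiberg bond orders in the IAO basis, at B3LYP-D3(BJ)/def2-SVP. The saddle point shows C1-C7 with a bond order of 0.54 at the transition state and N8-C6 with a bond order of 0.14. The two double bonds of the partners appear there as C7-C6 with a bond order of 1.12 and C1-N8 with a bond order of 1.28. As for the motion across the saddle point, of the stretching of the two forming bonds in the imaginary mode, C1-C7 makes up 78%, and of the stretching of the two forming bonds in the imaginary mode, N8-C6 makes up 22%. Put as progress, C1-C7 stands at 57% of its change in bond order at the transition state, and N8-C6 stands at 14% of its change in bond order. On average the two forming bonds stand at 35% of their change in bond order. The blind forecast that the transition state would be central does not hold: the transition state is early.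

The last question is how high the climb is. Unless something else is named, an energy here is an electronic energy at ωB97M-V/def2-TZVP on geometries from B3LYP-D3(BJ)/def2-SVP in the gas phase, and a barrier is counted from the separated molecules. Start with the frontier orbitals of the two partners. The calculation places the HOMO of partner A at -5.0 eV at B3LYP-D3(BJ)/def2-SVP and the LUMO of partner B at 0.1 eV at B3LYP-D3(BJ)/def2-SVP. For the opposite pairing, the orbitals are the HOMO of partner B at -6.7 eV at B3LYP-D3(BJ)/def2-SVP and the LUMO of partner A at 1.2 eV at B3LYP-D3(BJ)/def2-SVP. The gap from the HOMO of partner A to the LUMO of partner B at B3LYP-D3(BJ)/def2-SVP, 5.0 eV, is smaller than the gap from the HOMO of partner B to the LUMO of partner A at B3LYP-D3(BJ)/def2-SVP, 8.0 eV.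

Then comes the cost of reaching the saddle point. The 19.2 kcal/mol of electronic energy to distort partner A, the 21.3 kcal/mol of electronic energy to distort partner B and the electronic interaction energy of 12.4 kcal/mol between them add up to the barrier of 52.9 kcal/mol in electronic energy above the separated molecules at B3LYP-D3(BJ)/def2-SVP in the gas phase.

Three methods can be set side by side. On the geometries optimised at B3LYP-D3(BJ)/def2-SVP, the saddle point's and those of the minima on both sides, the barrier in electronic energy above the separated molecules in the gas phase comes to 52.9 kcal/mol at B3LYP-D3(BJ)/def2-SVP, 56.1 kcal/mol at M06-2X/def2-TZVP and 55.4 kcal/mol at ωB97M-V/def2-TZVP. The blind forecast of 36.0 kcal/mol for the barrier in electronic energy above the separated molecules at ωB97M-V/def2-TZVP//B3LYP-D3(BJ)/def2-SVP in the gas phase came out 19.4 kcal/mol too low.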